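`CC(C)[N:4]=[N+:5]=[N-:8].FC(F)C[C:6]#[CH:3]`

N4-C3 and N8-C6 are the two bonds to be made in `CC(C)[N:4]=[N+:5]=[N-:8].FC(F)C[C:6]#[CH:3]>>CC(C)[n:4]1[n:5][n:8][c:6](CC(F)F)[cH:3]1`, and no bond has to be broken outright. The first molecule is an organic azide, a chain of three nitrogens. N4 carries an isopropyl group; N5, in the middle of the chain, bears the formal plus charge, and N8, at the free end, bears the formal minus charge. The second molecule is a terminal alkyne. C3 is the end of the triple bond and bears a hydrogen. C6, the inner alkyne carbon, bears a methylene group, and that methylene is joined to a carbon holding two fluorine atoms and one hydrogen. The product carries a new five-membered ring of three nitrogens and two carbons, and the formal charges of the azide are gone. C3-C6, triple in the alkyne, is a ring bond in the product, and N4-N5 and N5-N8, the links of the azide chain, are ring bonds there too.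

For this reaction's class there is a card (the numbers of one class's reactions, counted together), made from 37 reactions that we computed ourselves; as drawn, each is a 1,3-dipolar cycloaddition of an azide to an alkyne; they all pair an azide with a terminal alkyne; where a reaction has more than one path, the card counts the one that bonds the substituted carbon of the alkyne to the terminal nitrogen of the azide. From member to member of the card the group on the azide's nitrogen and the group on the methylene carbon beside a terminal triple bond change; as drawn they differ in nothing else. The level is ωB97M-V/def2-TZVP//B3LYP-D3(BJ)/def2-SVP in the gas phase, the energies are electronic, and a barrier counts from the separated molecules. From 17.6 kcal/mol to 20.5 kcal/mol run the middle eight tenths of the card's barriers; the median of all is 19.4 kcal/mol. Tried on its own members, each left out in turn, the median of the others misses the calculated barrier by 0.8 kcal/mol on the mean; 89% of these estimates lie within two kcal/mol. The card's estimate for this reaction, made without it, comes to 19.4 kcal/mol. Calculated, this reaction's barrier is 19.1 kcal/mol. That lies inside the span of the card's middle eight tenths. The estimate is 0.3 kcal/mol too high; this miss is smaller than the card's mean error, 0.8 kcal/mol. At the saddle point, eight of ten of the card's reactions show N4-C3 at 2.15 Å to 2.21 Å; estimate 2.18 Å, calculation 2.15 Å; eight of ten of the card's reactions show N8-C6 at 2.17 Å to 2.24 Å; estimate 2.20 Å, calculation 2.24 Å. In the calculation N8-C6 is the longer of the two forming bonds; the estimate has them equally long to within 0.03 Å.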